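How far along its path does the saddle point lie when a sulfine adds to an alkene carrying a pentafluorophenyl group, and where does that stand among steps of the same class?

Good question, and the drawing is the place to start: `CC(C)/[CH:3]=[S+:7]/[O-:2].Fc1c(F)c(F)c([CH:6]=[CH2:1])c(F)c1F>>CC(C)[C@H:3]1[S:7][O:2][C@@H:6](c2c(F)c(F)c(F)c(F)c2F)[CH2:1]1`. Begin with the groups on the reacting atoms. In the sulfine, C3 carries one hydrogen and an isopropyl group, and a double bond joins it to S7. S7 carries a formal plus charge and is joined to O2, which carries a formal minus charge. So C3, S7 and O2 make a chain of three atoms, with the isopropyl group on its carbon end. In the alkene, C1 is a methylene end with two hydrogens. C6 carries one hydrogen and the pentafluorophenyl group: a benzene ring joined to C6 through one ring carbon, with a fluorine on each of the other five ring carbons. Two of those fluorines sit on the ring carbons directly beside the carbon joined to C6.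

The step drawn here, read from left to right, is a 1,3-dipolar cycloaddition of a sulfine (a thiocarbonyl oxide) to an alkene.

Now read the labels across the arrow. C3 is bonded to C1 in the product, so the new bond C3-C1 forms at the methylene end. O2 is bonded to C6 in the product, so the new bond O2-C6 forms at the carbon with the pentafluorophenyl group. C3-S7 drops to a single bond, and C1-C6 drops to a single bond. S7-O2 is drawn as a single bond on both sides of the arrow, and the formal charges on S7 and O2 are gone in the product.

The product is a neutral ring of five atoms, running C3, S7, O2, C6, C1 and back to C3. The isopropyl group stays on C3, the pentafluorophenyl group stays on C6, and the methylene C1 lies between those two carbons. C3 and C6 are each drawn with a defined configuration.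

This step's transition state is endo, and at its saddle point the reacting atoms form a ring of five atoms. The two forming bonds, C3-C1 and O2-C6, are the ones to watch along the path from that saddle point to both ends.

How far a bond has come means the share that it has made of its change in Wiberg bond order between the path's two ends; energies are electronic, at B3LYP-D3(BJ)/def2-SVP, in the gas phase, counted from the complex of the two partners. This step's barrier is 14.7 kcal/mol and its reaction energy -28.7 kcal/mol. The saddle point in numbers: C3-C1 2.08 Å (bond order 0.47) and O2-C6 2.37 Å (bond order 0.23). 35%: so far, on the mean, the two forming bonds have come at the saddle point; over 299 steps of the class, computed alike, the median is 37%, and the middle eight tenths run from 33% to 39%: this step lies inside that span. Up to a reaction energy of -30.6 kcal/mol, their median, these steps make up the more downhill half, with saddle points at a median of 36%; the other half at 38%: in this class the bonds have come less far at the saddle points of the more downhill steps; this step is of the less downhill half. Three classes computed alike, in the order of their median reaction energies, each with that median and with the median of how far the bonds have come at its saddle points: 149 steps of the kind a 1,3-dipolar cycloaddition of a nitrile imine to an alkyne: -107.9 kcal/mol, 15%; this step's own class, 299 steps: -30.6 kcal/mol, 37%; 152 steps of the kind a [1,5]-sigmatropic shift of a silyl group around a cyclopentadiene ring: +1.4 kcal/mol, 51%. The def2-SVP basis is too small for the bonds of oxidised sulfur. With the geometries unchanged, a better level, ωB97M-V/def2-TZVP, gives this step a barrier of 22.7 kcal/mol and a reaction energy of -24.9 kcal/mol. At ωB97M-V/def2-TZVP the median reaction energy for this step's class would be about -27 kcal/mol in place of -30.6 kcal/mol.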